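In `CC[C:8](CC)=[N+:6](C)[BH3-:9]>>CC[CH:8](CC)[N:6](C)[BH2:9]` two ethyl groups sit on C8, which carries no hydrogen as drawn. N6 bears a methyl group and is joined to B9, and C8-N6 is drawn as a double bond. The formal charges stand on neighbouring atoms: plus on N6, minus on B9. B9 carries three hydrogens, one of them named H9. The molecule on the left is borane held on the nitrogen of the methyl imine of diethyl ketone, with C8 and B9 each bonded to N6 and to no other atom of the chain between them. In the reaction H9 moves from boron to carbon: B9-H9 breaks, H9-C8 forms, and C8-N6 drops to a single bond. The product is a neutral aminoborane: C8 now bears the former H9, B9 keeps two hydrogens, and N6 and B9 carry no formal charge.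

The numbers of 57 reactions of our own computing, each, as drawn, a hydride shift from boron to carbon in the Lewis adduct of a borane and an imine, stand together on a card (a summary in numbers, counted over reactions of one class) of this reaction's class; all of them start from the adduct of borane, dimethylborane, or another borane with a hydrogen on boron, and the N-methylimine of cyclobutanone, an imine of formaldehyde, an imine of acetone, or an N-methyl ketimine with two identical carbon groups on the imine carbon, and have their barrier counted from that adduct, not from the free reactants. All energies here are electronic, at ωB97M-V/def2-TZVP//B3LYP-D3(BJ)/def2-SVP in the gas phase, and a barrier is measured from the minimum at the reactant end of the path. The card's median barrier is 25.1 kcal/mol, and eight of ten of its barriers lie between 20.9 kcal/mol and 28.8 kcal/mol. As an estimate for a member left out, the median of the others has a mean absolute error of 2.6 kcal/mol; for 49% of the members it lies within two kcal/mol. Without this reaction in the count the card's median, its estimate, is 25.1 kcal/mol. The barrier that the calculation finds for this reaction is 24.3 kcal/mol. Against the card's middle eight tenths this barrier lies inside the span. The estimate missed by 0.8 kcal/mol, too high; that is smaller than the card's mean error of 2.6 kcal/mol. At the saddle point, the card has H9-C8 between 1.88 Å and 1.99 Å in eight of ten reactions and estimates 1.93 Å; calculated: 1.92 Å; the card has B9-H9 between 1.25 Å and 1.27 Å in eight of ten reactions and estimates 1.26 Å; calculated: 1.26 Å.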